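What actually happens to the atoms in `C[SiH2:1][CH2:6]/[CH:4]=[CH:9]/Cc1ccccc1>>C[SiH2:1][C@@H:9](Cc1ccccc1)[CH:4]=[CH2:6]`, and what does it take?

Good question, and we can take it slowly, starting with the bonds that have to be made and broken. Si1-C9 forms and Si1-C6 breaks. Those are the two bonds to the silicon that the drawing changes. Read the left side with care. Si1 carries a methyl group and two hydrogens, and its fourth bond goes to C6, a methylene carbon. C6 is joined to C4, C4 is joined by a double bond to C9, and C9 holds a benzyl group. Now read the right side. Si1 still carries its methyl group and two hydrogens, but its fourth bond goes to C9. C9 now holds Si1, the benzyl group, C4 and one hydrogen, and the drawing gives it a defined configuration. C4 and C6 make up a vinyl group, with C6 as its methylene end. So in the drawing C6-C4 rises to a double bond and C4-C9 drops to a single bond. The three carbons C6, C4 and C9 stay linked in one chain on both sides, and the phenyl ring takes part in no drawn change.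

The step drawn here, read from left to right, is a 1,3-silyl shift of an allylsilane.

Before we walk along the path, two conventions need fixing. Unless something else is named, an energy here is an electronic energy at B3LYP-D3(BJ)/def2-SVP in the gas phase, and a barrier is counted from the minimum at the reactant end of the path. Bond orders are Wiberg bond orders in the IAO basis.

Begin the walk at Si1, and keep an eye on C9 and C6. 25% into the stretch of the path in which the bonds change, the electronic energy at B3LYP-D3(BJ)/def2-SVP in the gas phase stands at 42.2 kcal/mol above the minimum at the reactant end of the path; Si1-C9 is 2.56 Å long (bond order 0.07), Si1-C6 is 2.08 Å long (0.62).

Where does the transition state lie? The transition state comes at 50% of the stretch of the path in which the bonds change.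

How far have Si1-C9 and Si1-C6 changed there? The two forming and breaking bonds have made 51% of their change in bond order at the transition state, on average: by that measure (under 40% early, over 60% late) it is central; where it lies on the way, in per cent of the stretch, is another measure. The path has a single stage.

How high is the climb to that transition state? The calculation gives a barrier of 52.3 kcal/mol in electronic energy above the minimum at the reactant end of the path at B3LYP-D3(BJ)/def2-SVP in the gas phase. Right beside it stands a barrier of 50.0 kcal/mol in electronic energy above the minimum at the reactant end of the path at ωB97M-V/def2-TZVP//B3LYP-D3(BJ)/def2-SVP in the gas phase.

Now look again at Si1-C9 and Si1-C6. 75% into the stretch of the path in which the bonds change, the electronic energy at B3LYP-D3(BJ)/def2-SVP in the gas phase stands at 41.6 kcal/mol above the minimum at the reactant end of the path; Si1-C9 is 2.10 Å long (bond order 0.61), Si1-C6 is 2.58 Å long (0.08). The point at 75% of that stretch is not the path's end: its energy stands 38.6 kcal/mol above the minimum at the product end of the path. For the whole step, the calculation arrives at a 3.0 kcal/mol reaction energy in electronic energy between the minima at the two ends of the path at B3LYP-D3(BJ)/def2-SVP in the gas phase.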